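What could the forecaster see? It saw the two structures, the bonds that change, the level and the medium. It saw no number from the calculation. I start from the same drawing: `C[C:9]#[N+:2][S-:5].C[C:8](C)=[CH:7]C1CC1>>C[C:9]1=[N:2][S:5][C:8](C)(C)[C@@H:7]1C1CC1`.

The step drawn here, read from left to right, is a 1,3-dipolar cycloaddition of a nitrile sulfide to an alkene.

To fix the names, partner A is `C[C:9]#[N+:2][S-:5]`, which bears N2, S5 and C9, and partner B is `C[C:8](C)=[CH:7]C1CC1`, which bears C7 and C8. I read the drawing before anything else. In partner A, C9 carries a methyl group and a triple bond to N2. N2 bears the positive charge, and S5 sits at the end with the negative charge. In partner B, C8 carries two methyl groups and a double bond to C7. C7 carries one hydrogen and the cyclopropyl ring. Two bonds must form: C9-C7 and S5-C8. C7-C8 drops to a single bond. In the product, C9 and N2 are joined by a double bond, and the new ring has five atoms: C9, N2, S5, C8 and C7.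

Now the forecaster's reasoning, in short. The forecaster argued that sulfur would form long bonds and would be polarizable. It reasoned that S5-C8 should be the longer partial bond at the transition state. The two methyl groups on C8 were expected to push that side further out. The forecaster guessed one length for C9-C7 and one for S5-C8. On the energy, the forecaster thought the dipole reactive and high in energy. It reasoned that three alkyl groups should make the alkene electron-rich. It concluded that the electronic barrier should be low. Bringing two molecules together was expected to add an entropic cost in free energy. The forecaster guessed a free-energy barrier from those two parts. It reasoned that two strong sigma bonds should more than repay one pi bond and a weak dipole. It concluded that the step should be quite exothermic and the transition state should be early.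

I leave that reasoning here and turn to the calculation. What shape does the path have? The path runs in one stage. The saddle point has a single imaginary frequency of 377i cm-1. In that motion, C9-C7 makes up 78% of the stretching of the two forming bonds in the imaginary mode, and S5-C8 makes up 22% of the stretching of the two forming bonds in the imaginary mode.

I take the carbon-carbon contact now. The optimised structure has a C9-C7 distance of 2.22 Å at the transition state. The forecast of 2.20 Å for C9-C7 came out 0.02 Å too short, which counts as a hit.

On to the sulfur end. The same structure has an S5-C8 distance of 2.81 Å. The forecast of 2.65 Å for S5-C8 came out 0.16 Å too short.

The closed ring gives me the yardstick: the path ends with a C9-C7 distance of 1.53 Å at the product end of the path and an S5-C8 distance of 1.88 Å.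

Distances alone leave me short of a measure. Charges are IAO charges and bond orders are Wiberg bond orders in the IAO basis, at B3LYP-D3(BJ)/def2-SVP. How far have the bonds come? The saddle point carries C9-C7 with a bond order of 0.29 at the transition state and S5-C8 with a bond order of 0.23. The old multiple bonds show C9-N2 with a bond order of 2.19 and C7-C8 with a bond order of 1.56. C9-C7 has covered 30% of the way to its product bond order, and S5-C8 has covered 24% of the way to its product bond order. The two forming bonds have made 27% of their change in bond order on average. The blind forecast that the transition state would be early holds: the transition state is early.

Has charge moved between the partners? Partner B has given up 0.03 e of charge at the transition state, and partner A has taken up 0.03 e of charge at the transition state. On the sulfur I find a charge of -0.15 e on S5 at the reactant end of the path and a charge of -0.05 e on S5 at the transition state. Then the frontier orbitals. The gap from the HOMO of partner B to the LUMO of partner A at B3LYP-D3(BJ)/def2-SVP, 5.8 eV, is smaller than the gap from the HOMO of partner A to the LUMO of partner B at B3LYP-D3(BJ)/def2-SVP, 6.4 eV.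

Energies now, and I fix the convention before I use one. What follows is free energy (low modes after Grimme, 1 atm) at PBE0-D3(BJ)/def2-TZVP on geometries from B3LYP-D3(BJ)/def2-SVP in the gas phase wherever nothing else is named, with each barrier counted from the separated molecules.

I break the electronic climb into its parts. The 15.8 kcal/mol of electronic energy to distort partner A, the 9.4 kcal/mol of electronic energy to distort partner B and the electronic interaction energy of -17.8 kcal/mol between them add up to the barrier of 7.4 kcal/mol in electronic energy above the separated molecules at B3LYP-D3(BJ)/def2-SVP in the gas phase. Now the two partners side by side. The electronic distortion energy of partner B at B3LYP-D3(BJ)/def2-SVP in the gas phase, 9.4 kcal/mol, is smaller than that of partner A, 15.8 kcal/mol.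

I try the continuum media next, one from each end of the pair. Going from the gas phase to the SMD (solvation model based on density) continuum model of toluene at B3LYP-D3(BJ)/def2-SVP, in electronic energy, raises the barrier, counted from the separated molecules, by 3.7 kcal/mol. Going from the gas phase to the SMD (solvation model based on density) continuum model of acetonitrile at B3LYP-D3(BJ)/def2-SVP, in electronic energy, raises the barrier, counted from the separated molecules, by 4.8 kcal/mol.

What does the whole step release? Between its two sides the calculation gives a reaction energy in free energy (low modes after Grimme, 1 atm) between the separate, relaxed molecules of the two sides at PBE0-D3(BJ)/def2-TZVP//B3LYP-D3(BJ)/def2-SVP in the gas phase that comes to -30.1 kcal/mol.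

Last comes the height of the climb, functional by functional. On the geometries optimised at B3LYP-D3(BJ)/def2-SVP, the saddle point's and those of the minima on both sides, the barrier in free energy (low modes after Grimme, 1 atm) above the separated molecules in the gas phase comes to 20.7 kcal/mol at B3LYP-D3(BJ)/def2-SVP, 23.7 kcal/mol at B3LYP-D3(BJ)/def2-TZVP, 25.0 kcal/mol at M06-2X/6-31G(d), 25.4 kcal/mol at ωB97M-V/def2-TZVP and 23.1 kcal/mol at PBE0-D3(BJ)/def2-TZVP. The blind forecast of 23.0 kcal/mol for the barrier in free energy (low modes after Grimme, 1 atm) above the separated molecules at PBE0-D3(BJ)/def2-TZVP//B3LYP-D3(BJ)/def2-SVP in the gas phase came out 0.1 kcal/mol too low, which counts as a hit.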